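What happens in this ether when it rearranges, and how high is the barrier?

Start with what sits on the reacting atoms, reading the reaction as drawn: `CC(C)C[C:4]#[C:3][CH2:7][O:8][CH:5]=[CH2:6]>>CC(C)C[C:4]([CH2:6][CH:5]=[O:8])=[C:3]=[CH2:7]`. On the left stands an ether with two different carbon groups on its oxygen, O8. One is a vinyl group: C5 carries one hydrogen and is doubly bonded to C6, a methylene end with two hydrogens. The other is a methylene, C7, which links O8 to the alkyne carbon C3. The second alkyne carbon, C4, bears an isobutyl group, and that branched chain stays untouched on the right of the arrow. As drawn, from left to right, this step is a propargyl Claisen-type [3,3]-sigmatropic rearrangement to an allene.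

Now walk along the chain from C4 through C3, C7, O8 and C5 to C6. These are the six reacting atoms, and at the saddle point they form a ring of six atoms. No hydrogen changes its atom in this step. One new bond forms, C6-C4, between the two ends of that chain. One bond breaks, O8-C7, so O8 parts from C7 and stays on C5. The other four bonds change their order: C5-O8 rises to a double bond, C7-C3 rises to a double bond, C6-C5 drops to a single bond, and the triple bond C3-C4 becomes a double bond.

What is new on the right is an aldehyde at C5, and an allene made of C4, C3 and C7. C4 now bears the isobutyl group and the methylene C6, which links it to the aldehyde, and C7 is the methylene end of the allene.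

Barriers from the reactant at its lowest located minimum, in electronic energy, in the gas phase, on geometries optimised at B3LYP-D3(BJ)/def2-SVP. The barrier of this step: 28.7 kcal/mol at B3LYP-D3(BJ)/def2-SVP; 33.2 kcal/mol at ωB97M-V/def2-TZVP; the move, +4.5 kcal/mol. That move has a median of +4.7 kcal/mol in its class (112 steps computed alike) and runs from +4.0 kcal/mol to +6.5 kcal/mol in eight of ten: this step lies inside that span. A next step of this class computed alike: its barrier at B3LYP-D3(BJ)/def2-SVP plus the class's median, give or take 1.8 kcal/mol, is what to expect at ωB97M-V/def2-TZVP: it held in eight of ten or more of these steps. On this step itself 28.7 kcal/mol with the median added gives 33.4 kcal/mol, 0.2 kcal/mol from the 33.2 kcal/mol at ωB97M-V/def2-TZVP: within that allowance.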